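Start with the groups at the reacting atoms in this reaction: `FC(F)(F)[C:8]#[N+:4][O-:2].O=C1CCC[CH:9]=[C:7]1F>>O=C1CCC[C@H:9]2[O:2][N:4]=[C:8](C(F)(F)F)[C@@:7]12F`. The step drawn here, read from left to right, is a 1,3-dipolar cycloaddition of a nitrile oxide to an alkene.

What sits at C8 of the nitrile oxide? A trifluoromethyl group on one side, and on the other a triple bond to N4. N4 bears a formal positive charge and carries O2, which bears a formal negative charge. Now the alkene, which is a six-membered ring with a ketone in it. Where is its double bond? Between C7 and C9. C7 carries a fluorine and is bonded to the carbonyl carbon of the ketone; C9 carries a hydrogen and is bonded to a methylene group of the ring. Which bonds are new? C8-C7 forms, and O2-C9 forms. C7-C9 drops to a single bond. On the right of the arrow, C8-N4 is drawn as a double bond, and the product bears no formal charge. What ring do you find in the product? A five-membered one, running through C7, C8, N4, O2 and C9, and it shares C7-C9 with the six-membered ring. And what do you read at C7 and C9 in the product? Each is drawn with a defined configuration.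

All barriers rest on electronic energies from B3LYP-D3(BJ)/def2-SVP; a barrier is counted from the separated molecules; no structure was relaxed in a solvent model: each such model acts on the gas-phase geometries as they are. The barrier of this step is 8.3 kcal/mol in the gas phase, 8.8 kcal/mol in a conductor-like polarizable continuum model of toluene; the shift with the change of medium is +0.5 kcal/mol. Taking the 1,540 counted steps of the class together, the barrier shifts by a median of +0.9 kcal/mol, in eight of ten steps by +0.5 kcal/mol to +1.5 kcal/mol; this step is one of the counted; it lies at the lower edge of that span. When a further step of the class is taken up, add 0.9 kcal/mol to its barrier in the gas phase to estimate the one in the conductor-like model of toluene, the margin being 0.6 kcal/mol, the span's greatest distance from the median; such a margin leaves the continuum model's own error aside; the margin of this class is larger than half of its median shift (0.6 kcal/mol against 0.9 kcal/mol): in eight of ten counted steps the barrier shifts the same way, by +0.5 kcal/mol at one end and +1.5 kcal/mol at the other. This step's barrier by the rule is 8.3 kcal/mol plus 0.9 kcal/mol, which is 9.2 kcal/mol, beside 8.8 kcal/mol computed in the conductor-like model of toluene; the gap, 0.4 kcal/mol, lies inside the margin; had nothing been added, 0.5 kcal/mol would lie between the two.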